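How far along its path does the saddle point of this step lie, and does the step stand where its class stands?

Start with the drawing, and with what sits on the reacting atoms: `FC(F)(F)[C:7]#[N+:1][S-:6].COC[C:4]#[N:3]>>COC[c:4]1[s:6][n:1][c:7](C(F)(F)F)[n:3]1`. In the left-hand molecule, C7 carries a trifluoromethyl group and is joined by a triple bond to N1. N1 bears a formal positive charge and has S6 on its other side. S6 bears a formal negative charge and has no other neighbour. In the right-hand molecule, C4 is joined by a triple bond to N3, and N3 carries no substituent. On C4 sits a methoxymethyl group: the carbon attached to C4 is a methylene, its next neighbour is the ether oxygen, and that oxygen carries a methyl group. Each fluorine sits on the carbon attached to C7, and the ether oxygen sits on the carbon attached to C4. Neither C4 nor C7 bears a hydrogen.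

As drawn, from left to right, this step is a 1,3-dipolar cycloaddition of a nitrile sulfide to a nitrile.

Now let us go through what the drawing asks of the atoms. Two bonds form. C7-N3 joins the carbon bearing the trifluoromethyl group to the nitrogen of the nitrile. S6-C4 joins the sulfur to the carbon bearing the methoxymethyl group. No bond breaks as drawn. C7-N1 and N3-C4 are the triple bonds of the two reactants, and both connections are still there in the product, now as bonds of a ring. N1 keeps its sulfur neighbour.

Walk round the product, `COC[c:4]1[n:3][c:7](C(F)(F)F)[n:1][s:6]1`, and you pass S6, N1, C7, N3 and C4 and come back to S6. That is a five-membered ring, with three of its atoms from the left-hand molecule and two from the right-hand one. The formal charges on N1 and S6 are gone in the drawn product. The trifluoromethyl group now stands on C7, between N1 and N3, and the methoxymethyl group stands on C4, between N3 and S6. No bond within either group changes as drawn.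

Your question concerns the two new bonds, C7-N3 and S6-C4: how much of each stands at the saddle point, and how that compares with other steps of the class.

A bond's progress is the share made of its change in Wiberg bond order from end to end of the path; the energies, electronic, in the gas phase, at B3LYP-D3(BJ)/def2-SVP, count from the complex of the two partners. 7.3 kcal/mol is the barrier, -54.6 kcal/mol the reaction energy. The saddle point has C7-N3 at 2.11 Å (bond order 0.25) and S6-C4 at 2.73 Å (bond order 0.20). There the two forming bonds have come 18% of their way on the mean; in its class, 55 steps computed alike, the median is 20% and eight of ten lie between 17% and 22%: this step lies at the lower edge of that span, within a point of its end. Halved at the median of their reaction energies, -51.7 kcal/mol, these steps show a median of 18% at the saddle points of the more downhill half and of 21% in the other half: in this class the bonds have come less far at the saddle points of the more downhill steps; this step is of the more downhill half. Its class beside two others computed alike, in the order of their median reaction energies; each gives that median and the median of how far the bonds have come at the saddle points: this step's own class, 55 steps: -51.7 kcal/mol, 20%; 97 steps of the kind a [3,3]-sigmatropic rearrangement of an allylic imidate to an amide (the Overman type): -19.2 kcal/mol, 45%; 58 steps of the kind a 1,3-dipolar cycloaddition of a diazo compound to a carbonyl group: -9.7 kcal/mol, 43%. Within 3 points of the median of this step's class: there lie eight of ten or more of its steps, and so much a next step of the class has to allow for; less far the more downhill that next step is.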